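`[CH2:5]=[O+:1][O-:9].Clc1ccccc1CCCC[OH:7]`

Oxygen O7 carries H7 and stands at the end of a four-carbon chain that runs to a benzene ring, with chlorine on the ring carbon next to the chain. Its reaction partner has a methylene end, C5, doubly bonded to O1; O1 carries a formal positive charge and is bonded to O9, which carries a formal negative charge.

The step as drawn is `[CH2:5]=[O+:1][O-:9].Clc1ccccc1CCCC[OH:7]>>Clc1ccccc1CCCC[O:7][CH2:5][O:1][OH:9]`.

As drawn, from left to right, this step is an addition of the O-H bond of a single water or alcohol molecule across a carbonyl oxide, computed in the gas phase.

Partner A is `[CH2:5]=[O+:1][O-:9]`, which bears O1, C5 and O9, and partner B is `[OH:7]CCCCc1ccccc1Cl`, which bears H7 and O7.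

Two bonds form, C5-O7 and O9-H7, and O7-H7 breaks. C5-O1 drops to a single bond. How far has each bond come at the saddle point, which partner gives electrons, and how high is the climb?

What do the reacting bonds look like at the saddle point? The optimised structure, with a single imaginary frequency of 241i cm-1, has lengths of 2.06 Å for C5-O7 and 1.62 Å for O9-H7 and 1.02 Å for O7-H7 at the transition state. For comparison, the path starts with an O7-H7 distance of 0.98 Å at the reactant end of the path.

How far has each bond travelled? For this measure, charges are IAO charges and bond orders are Wiberg bond orders in the IAO basis, at B3LYP-D3(BJ)/def2-SVP. C5-O7 has covered 29% of the way to its product bond order at the transition state, while O9-H7 has covered 10% of the way to its product bond order. O7-H7 has covered 11% of the way to its product bond order.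

How are the two bonds to H7 related along the path? Along the path O9-H7 and O7-H7 change together, and along the path the bonds change in one stage.

Where between reactant and product does the saddle point lie? The transition state is early, and on average the three forming and breaking bonds stand at 17% of their change in bond order at the transition state.

Which partner gives electrons? Partner B has given up 0.10 e of charge at the transition state, and partner A has taken up 0.10 e of charge at the transition state. The frontier orbitals pair up in two ways, and the gap from the HOMO of partner A to the LUMO of partner B at B3LYP-D3(BJ)/def2-SVP, 6.2 eV, is larger than the gap from the HOMO of partner B to the LUMO of partner A at B3LYP-D3(BJ)/def2-SVP, 4.2 eV.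

What does it cost to bend each partner into shape? Energies enter here, and the level is ωB97M-V/def2-TZVP//B3LYP-D3(BJ)/def2-SVP in the gas phase, the energies are given in electronic energy and a barrier is counted from the complex of the two partners, unless something else is named. In the calculation, the electronic distortion energy of partner A at B3LYP-D3(BJ)/def2-SVP in the gas phase, 11.0 kcal/mol, is larger than that of partner B, 4.5 kcal/mol. Against this cost stands an electronic interaction energy of -27.9 kcal/mol between the two distorted partners at the transition state at B3LYP-D3(BJ)/def2-SVP in the gas phase.

How high is the climb? The step has a barrier that comes to 1.4 kcal/mol above the complex of the two partners, in electronic energy at ωB97M-V/def2-TZVP//B3LYP-D3(BJ)/def2-SVP in the gas phase.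

Where does the step end? The path finishes with a reaction energy that comes to -44.7 kcal/mol between the minima at the two ends of the path, in electronic energy at ωB97M-V/def2-TZVP//B3LYP-D3(BJ)/def2-SVP in the gas phase.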